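`C[C@:2]12[CH:11]=[CH:7][C@H:6]([O:10][C:3]1=O)[CH:1]=[C:8]2c1cccs1>>C[c:2]1[cH:11][cH:7][cH:6][cH:1][c:8]1-c1cccs1.O=[C:3]=[O:10]`

`C[C@@:2]12[CH:11]=[CH:7][C@@H:6]([O:10][C:3]1=O)[CH:1]=[C:8]2C(F)(F)F>>C[c:2]1[cH:11][cH:7][cH:6][cH:1][c:8]1C(F)(F)F.O=[C:3]=[O:10]`

The two reactions drawn here belong to one class: read from left to right, each is a retro-Diels-Alder loss of carbon dioxide from the bicyclic adduct of a 2-pyrone and an alkyne.

Same in both: the bicyclic skeleton and the bonds that go. C2 and C6 are the bridgeheads, and three bridges link them. In one, C11 and C7 are joined by a double bond; in another, C8 and C1 are joined by a double bond. The third is C3 and O10, where C3 is a carbonyl carbon bonded to C2, and O10 is the ring oxygen bonded to C6. C2 also carries a methyl group.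

In both members C2-C3 breaks and C6-O10 breaks, and the drawing shows no new bond between atoms that were apart. That takes out the whole carbonyl bridge. O10-C3 rises to a double bond, and C3 leaves with O10 and its carbonyl oxygen as carbon dioxide. The atoms left behind, C2, C11, C7, C6, C1 and C8, are drawn as a benzene ring.

The one change is the group on C8. The 2-thienyl member has a thiophene ring there, bonded through the carbon next to its sulfur. The trifluoromethyl member has a carbon bearing three fluorines. Neither breaking bond ends on C8, but C8 is bonded directly to C2, so the group stands next to an atom whose bond breaks.

The other product of each member is a benzene ring with the methyl group on C2 and the varied group on the neighbouring C8.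

Which barrier is the lower is said only for gaps over 1.0 kcal/mol; a barrier means, for both members, the height above the reactant at its lowest located minimum; the energies in both media rest on the geometries optimised in the gas phase; the barriers are given in electronic energy, all of them at B3LYP-D3(BJ)/def2-SVP.

The 2-thienyl member's barrier stands at 13.8 kcal/mol and the trifluoromethyl member's at 14.9 kcal/mol in the gas phase; the 2-thienyl member's is the lower by 1.1 kcal/mol.

The 2-thienyl member comes to a barrier of 12.9 kcal/mol in a conductor-like polarizable continuum model of acetonitrile, the trifluoromethyl member to one of 14.5 kcal/mol, a gap of 1.6 kcal/mol with the 2-thienyl member as the lower.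

With the change of medium the 2-thienyl member's barrier moves by -0.9 kcal/mol and the trifluoromethyl member's by -0.4 kcal/mol; taken as the trifluoromethyl member's barrier less the 2-thienyl member's, the gap is +1.1 kcal/mol in the gas phase and +1.6 kcal/mol in the conductor-like model of acetonitrile, a move of 0.5 kcal/mol.

Across 329 counted pairs of 247 reactions in this class, a gap moves by 0.4 kcal/mol in the median where a barrier moves by 1.0 kcal/mol (sizes alone), and by 0.7 kcal/mol or less in eight pairs of ten; 129 of the pairs have a gap that is called in the gas phase: in the conductor-like model of acetonitrile the order is kept in 109 of these, turned round in none and too close to call in 20; this pair is one of those counted.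

If a further pair of this class is in question, what the gap is in the gas phase serves as the estimate in the conductor-like model of acetonitrile, and eight of ten stay within 0.7 kcal/mol of that; against a gap's 0.4 kcal/mol, a barrier's own median move is 1.0 kcal/mol: twice as much or more; how true the continuum model is lies outside these numbers.

Worked on this pair: a move of 0.5 kcal/mol, within the allowance of 0.7 kcal/mol; the pair's order holds: the 2-thienyl member has the lower barrier in the gas phase and in the conductor-like model of acetonitrile.

How often such an estimate holds was counted on some computed cases of the class; for further cases it may hold less often.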